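Which bonds does the step `C[N:8]=[C:3]=[N:2]C.COc1cccc([C:9](=[O:10])[OH:7])c1>>COc1cccc([C:9]([O:10]/[C:3]([NH:8]C)=[N:2]\C)=[O:7])c1` make and break, and where does it stand in its class? Two bonds have to form, N8-H7 and C3-O10, and one has to break, O7-H7. As drawn, from left to right, this step is an addition of a carboxylic acid to a carbodiimide over a ring of six, giving the O-acylisourea.

On the left stand two molecules. The first, `C[N:8]=[C:3]=[N:2]C`, is the carbodiimide: C3 is its central carbon, with one double bond to N2 and another to N8, and each of these two nitrogens bears one methyl group. The second, `COc1cccc([C:9](=[O:10])[OH:7])c1`, is the carboxylic acid: a benzene ring carries a methoxy group and, meta to it, the carboxyl group, in which C9 has a double bond to O10 and a single bond to O7, and O7 bears H7.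

On the right stands one molecule, `C/[N:2]=[C:3](/[NH:8]C)[O:10][C:9](=[O:7])c1cccc(OC)c1`, which holds every atom of the two on the left. H7 passes from O7 to N8. N8-C3 drops to a single bond, and N8 now has three neighbours: the former H7, its methyl group and C3. O10 now links C9 to C3. O10-C9 drops to a single bond, and C9-O7 rises to a double bond, which makes O7 the carbonyl oxygen of the product. The two oxygens of the acid have exchanged their roles. C3 now bears three heteroatoms: O10 and N8 by single bonds, and N2 by a double bond. N2 carries no hydrogen in the product; its two neighbours are C3 and its methyl group.

Electronic energies in the gas phase are used throughout; by reaction energy is meant the difference between the separate, relaxed molecules of the two sides; one set of geometries, optimised at B3LYP-D3(BJ)/def2-SVP, serves both levels. For this step the calculation gives a reaction energy of -17.9 kcal/mol at M06-2X/def2-TZVP and of -19.0 kcal/mol at ωB97M-V/def2-TZVP; the shift is -1.1 kcal/mol. For this class (49 counted steps), the shift has its median at -1.0 kcal/mol; -1.3 kcal/mol to -0.8 kcal/mol holds eight of ten; this step, one of those counted, lies inside that span. With a further step of this class in hand, the reaction energy at ωB97M-V/def2-TZVP is estimated as the one at M06-2X/def2-TZVP less 1.0 kcal/mol, with a margin of 0.3 kcal/mol, as far as that span reaches from the median; it is the shift's spread that the margin measures: how near either level comes to the true value is another matter. This step by the rule: -17.9 kcal/mol less 1.0 kcal/mol comes to -18.9 kcal/mol; the calculation at ωB97M-V/def2-TZVP has -19.0 kcal/mol; the difference, 0.1 kcal/mol, is inside the margin.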